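Let us start with what is drawn on the board. `O=[S:7]1(=O)[CH2:4][CH:6]=[CH:1][C@H:3]1Cl` is a five-membered ring in which S7 carries two oxygens and has two carbon neighbours. One neighbour is C4, a methylene group. The other is C3, which bears the chlorine and one hydrogen. C4 is joined to C6, C3 is joined to C1, and the ring double bond lies between C6 and C1.

The step takes sulfur dioxide, `O=[S:7]=O`, out of the ring and leaves the diene `[CH2:4]=[CH:6]/[CH:1]=[CH:3]/Cl`, with the chlorine now on a chain end. Reading the two sides against each other, C4-S7 and C3-S7 break. C4-C6 rises to a double bond, C1-C3 rises to a double bond, and C6-C1 drops to a single bond.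

We have one saddle point for this step, and we take it and the minima on both sides as optimised at B3LYP-D3(BJ)/def2-SVP. The other levels are single points on those geometries. What happens to the barrier when we change the level? How high is it at each level? And what becomes of the reaction energy?

Before any energy goes on the board, a word on how we count: unless something else is named, an energy here is an electronic energy at B3LYP-D3(BJ)/def2-SVP in the gas phase, and a barrier is counted from the reactant at its lowest located minimum.

We take the shifts ahead of the barriers themselves. Start with the dispersion term: at B3LYP-D3(BJ)/def2-SVP, in electronic energy, the D3(BJ) dispersion term moves the barrier, counted from the reactant at its lowest located minimum, by 1.0 kcal/mol, which counts as about the same. Next we turn to the basis set: going from B3LYP-D3(BJ)/def2-SVP to B3LYP-D3(BJ)/def2-TZVP//B3LYP-D3(BJ)/def2-SVP, in electronic energy in the gas phase, raises the barrier, counted from the reactant at its lowest located minimum, by 4.7 kcal/mol. Then we turn to a second functional: going from B3LYP-D3(BJ)/def2-SVP to PBE0-D3(BJ)/def2-SVP//B3LYP-D3(BJ)/def2-SVP, in electronic energy in the gas phase, raises the barrier, counted from the reactant at its lowest located minimum, by 6.6 kcal/mol.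

With the shifts written up, we can put down the barriers in the same order of levels. For this loss of sulfur dioxide from the ring, the barrier in electronic energy above the reactant at its lowest located minimum in the gas phase, always with the saddle point and the minima on both sides as optimised at B3LYP-D3(BJ)/def2-SVP, comes to 16.6 kcal/mol at B3LYP-D3(BJ)/def2-SVP, 15.6 kcal/mol at B3LYP/def2-SVP, 21.3 kcal/mol at B3LYP-D3(BJ)/def2-TZVP and 23.2 kcal/mol at PBE0-D3(BJ)/def2-SVP.

Now we set the ring against its two fragments, each relaxed on its own. Starting from the level of the geometries, the calculation has a 1.9 kcal/mol reaction energy in electronic energy between the separate, relaxed molecules of the two sides at B3LYP-D3(BJ)/def2-SVP in the gas phase. Beside it we write a -6.2 kcal/mol reaction energy in electronic energy between the separate, relaxed molecules of the two sides at B3LYP/def2-SVP//B3LYP-D3(BJ)/def2-SVP in the gas phase. Then comes a 7.0 kcal/mol reaction energy in electronic energy between the separate, relaxed molecules of the two sides at B3LYP-D3(BJ)/def2-TZVP//B3LYP-D3(BJ)/def2-SVP in the gas phase. The last entry on the board is a 12.7 kcal/mol reaction energy in electronic energy between the separate, relaxed molecules of the two sides at PBE0-D3(BJ)/def2-SVP//B3LYP-D3(BJ)/def2-SVP in the gas phase. Outside that comparison, ωB97M-V/def2-TZVP, which benchmarks usually find more accurate, gives this step a barrier of 30.3 kcal/mol and a reaction energy of +11.8 kcal/mol on the same geometries.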